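Can you walk me through this step atom by atom, and tell me what margin to keep on a further step of its class?

Start with the groups that sit on the reacting atoms as drawn: `C/[N+:5]([O-:2])=[CH:1]/c1ccccc1F.C[C:7]#[CH:8]>>C[N:5]1[O:2][C:7](C)=[CH:8][C@@H:1]1c1ccccc1F`. As drawn, from left to right, this step is a 1,3-dipolar cycloaddition of a nitrone to an alkyne. In the nitrone on the left, C1 carries one hydrogen and a phenyl ring with a fluorine on the carbon beside the point of attachment, and C1 is doubly bonded to N5. N5 carries a methyl group and O2, and the drawing gives N5 a formal positive charge and O2 a formal negative one. The other reactant is propyne: C7 carries a methyl group, C8 carries one hydrogen, and the two carbons are triply bonded. On the right stands one neutral molecule with a five-membered ring, whose atoms run N5, O2, C7, C8, C1. Two bonds are new: C1-C8 forms at the alkyne end that carries the hydrogen, and O2-C7 forms at the end that carries the methyl group. C1-N5 drops to a single bond and C7-C8 drops to a double bond, and no pair of bonded atoms comes apart. The two formal charges are gone. C1 now has four different neighbours and is drawn with a set configuration.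

A reaction energy is the difference between the separate, relaxed molecules of the two sides; only the level of the energy changes: the geometries are those of B3LYP-D3(BJ)/def2-SVP; the comparison is of electronic energies in the gas phase. For this step the calculation gives a reaction energy of -44.4 kcal/mol at B3LYP-D3(BJ)/def2-SVP and of -38.0 kcal/mol at B3LYP-D3(BJ)/def2-TZVP: the reaction energy shifts by +6.4 kcal/mol. In this class, with 416 steps counted, the median shift is +7.6 kcal/mol and eight of ten fall between +6.4 kcal/mol and +8.9 kcal/mol; among those counted, this step lies at the lower end of that span. For a further step in this class, the class's rule gives its reaction energy at B3LYP-D3(BJ)/def2-TZVP as the one at B3LYP-D3(BJ)/def2-SVP plus 7.6 kcal/mol, give or take 1.3 kcal/mol, that span's farthest reach from its median; such a margin covers the move from one level to the other and says nothing of the error left at the second. Applied to this step, the rule turns -44.4 kcal/mol into -36.8 kcal/mol (plus 7.6 kcal/mol); at B3LYP-D3(BJ)/def2-TZVP the calculation gives -38.0 kcal/mol; 1.2 kcal/mol apart, inside the margin.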